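In `C[C:1]([CH3:7])=[C:6](C)[CH-:4][N+:10]#[C:5]c1ccc(Cl)cc1>>C[C:1](=[CH2:7])/[C:6](C)=[CH:4]\[N:10]=[CH:5]\c1ccc(Cl)cc1` the bond to be made is H7-C5 and the bond to be broken is H7-C7. The step drawn here, read from left to right, is a [1,6] shift of hydrogen from a methyl group, cis to the dipole on the far carbon of the vinyl group, to the nitrile carbon of a C-vinyl nitrile ylide, giving a 2-azatriene.

H7 passes from C7 to C5, the two ends of the six-atom chain C7, C1, C6, C4, N10, C5. In the ylide C7 is a methyl carbon with three hydrogens, H7 among them, and it is bonded to C1. C1 carries a second methyl group and is joined by a double bond to C6. C6 carries a methyl group of its own and is bonded to C4, a carbon with one hydrogen and the formal negative charge. C4 is bonded to N10, which bears the formal positive charge and is joined by a triple bond to C5. C5 carries a para-chlorophenyl group, with the chlorine on the ring carbon opposite the point of attachment. In the product, which bears no formal charges, C7 is a methylene end. C7-C1 rises to a double bond, C1-C6 drops to a single bond and C6-C4 rises to a double bond. The triple bond between nitrogen and the nitrile carbon is drawn as a double bond in the product. C5 has two neighbours in the ylide, N10 and a ring carbon, and three in the product, where H7 is the third.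

As its zero a barrier has the reactant at its lowest located minimum; nothing was optimised in a solvent model: the gas-phase geometries are kept, and the energy in such a model is computed on them as they are; all barriers rest on electronic energies from B3LYP-D3(BJ)/def2-SVP. For this step a barrier of 11.5 kcal/mol in the gas phase stands beside one of 12.7 kcal/mol in a conductor-like polarizable continuum model of acetonitrile; the shift with the change of medium is +1.2 kcal/mol. Among the steps counted for the class, 166 in all, the median of the shifts is +1.2 kcal/mol, and +0.8 kcal/mol to +1.5 kcal/mol is the span of eight in ten; this step is one of the counted; it lies within that span. When a further step of the class is taken up, its barrier in the gas phase plus 1.2 kcal/mol stands for the one in the conductor-like model of acetonitrile; the margin on that is 0.4 kcal/mol (so far does the span reach from its median); the margin is on the shift alone, not on how true the continuum model is. For the step at hand, 11.5 kcal/mol plus 1.2 kcal/mol gives 12.7 kcal/mol, the very value computed in the conductor-like model of acetonitrile, to the tenth; with nothing added the gap would be 1.2 kcal/mol.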